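In `COC(=O)[N-:8]/[N+:9](C)=[N:7]/C.Br[C:1]#[CH:5]>>COC(=O)[N:8]1[N:9](C)[N:7](C)[CH:5]=[C:1]1Br`, two bonds have to be made, N7-C5 and N8-C1, and none has to be broken outright. The step drawn here, read from left to right, is a 1,3-dipolar cycloaddition of an azimine to an alkyne.

The azimine is `C/[N:7]=[N+:9](\C)[N-:8]C(=O)OC`, a chain of three nitrogen atoms. N8 stands at one end of the chain and carries the formal negative charge. N9 stands in the middle and carries the formal positive charge. N7 stands at the other end and is joined to N9 by the drawn double bond. The alkyne is `[CH:5]#[C:1]Br`, bromoacetylene, and its two carbon atoms, C1 and C5, are joined by a triple bond.

Each reacting atom has its own substituent. N8 bears a methoxycarbonyl group, whose carbonyl carbon is bonded directly to this nitrogen. N9 bears a methyl group, and so does N7. On the alkyne, C1 bears the bromine and C5 bears the hydrogen.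

The new connections join the two ends of the nitrogen chain to the two alkyne carbons. N7 bonds to C5, and N8 bonds to C1. The carbon with the bromine is thus attached to the nitrogen with the methoxycarbonyl group, and the carbon with the hydrogen is attached to a nitrogen with a methyl group.

The other bonds of the reacting atoms change as well. N7-N9 drops to a single bond. C5-C1 goes from the triple bond of the alkyne to a double bond in the drawn product. N9-N8 is drawn as a single bond on both sides of the arrow.

At the saddle point, the reacting atoms N7, N9, N8, C1 and C5 form a ring of five atoms.

The product is `COC(=O)[N:8]1[C:1](Br)=[CH:5][N:7](C)[N:9]1C`, and its drawn structure carries no formal charges. Its ring runs through N8, N9, N7, C5 and C1, with the three nitrogen atoms in a row and the one ring double bond between C5 and C1. All the substituents stay where they were: the methoxycarbonyl group on N8, the methyl groups on N9 and N7, the bromine on C1 and the hydrogen on C5.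

Energies are electronic, at B3LYP-D3(BJ)/def2-SVP in the gas phase, counted from the complex of the two partners; how far a bond has come means the share made of its change in Wiberg bond order between the path's two ends. This step's barrier is 12.9 kcal/mol and its reaction energy -52.3 kcal/mol. The saddle point has N7-C5 at 2.11 Å (bond order 0.34) and N8-C1 at 2.30 Å (bond order 0.24). The 298 steps of its class, computed alike, have a median of 30% for how far the two forming bonds have come at the saddle point, and eight of ten lie between 28% and 32%; here it is 27% on the mean: this step lies at the lower edge of that span, within a point of its end. Cut in two at their median reaction energy, -50.3 kcal/mol, these steps part so: the more downhill half has its saddle points at a median of 29%, the other half at 31%: in this class the bonds have come less far at the saddle points of the more downhill steps; this step is of the more downhill half. Over 116 classes computed alike the classes' saddle points lie at a median of 27% in the most downhill third of the classes, by their median reaction energies (-107.7 kcal/mol to -31.9 kcal/mol), of 40% in the middle third and of 51% in the third at the uphill end (-6.0 kcal/mol to +37.8 kcal/mol); this step's class, at -50.3 kcal/mol, stands in the first third; for related steps textbooks know this direction, the more downhill the earlier the saddle point, as the Hammond postulate. A next step of this step's class has 2 points to allow for around the class's median: eight of ten or more of its steps keep within that; less far the more downhill that next step is.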